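`C[S:1]C.N#Cc1cccc([C:5](=[O:7])[O:9][OH:8])c1`

The bonds that have to be made and broken run between the named atoms S1, O7, O8, O9 and H8 of this reaction: `C[S:1]C.N#Cc1cccc([C:5](=[O:7])[O:9][OH:8])c1>>C[S:1](C)=[O:8].N#Cc1cccc([C:5]([OH:7])=[O:9])c1`. As drawn, from left to right, this step is an oxidation of a sulfide or thiophene at sulfur by a peracid. One partner is dimethyl sulfide, `C[S:1]C`, in which S1 carries two methyl groups and nothing else. The other partner, `N#Cc1cccc([C:5](=[O:7])[O:9][OH:8])c1`, has a six-membered benzene ring with two substituents in meta relation: a cyano group and the peracid group. In the peracid group C5 is attached to the ring, double-bonded to O7 and single-bonded to O9. The chain of the group runs on from C5 through O9 and O8 to H8, and the group holds three oxygen atoms. All the species are neutral as drawn. The methyl groups, the ring and the cyano group keep their bonds on both sides of the equation. Two bonds form and two break. S1-O8 is a new bond between the two partners, and O8-O9 breaks, so O8 passes from the peracid to the sulfur. O8-H8 breaks as well, and H8-O7 forms, which puts the hydrogen on the oxygen drawn as the carbonyl oxygen of the peracid. Within the same group C5-O7 drops to a single bond and O9-C5 rises to a double bond. S1 now bears O8 beside its two methyl groups, in dimethyl sulfoxide, `CS(C)=O`, and C5 bears the two remaining oxygen atoms as the carboxyl group of the acid `N#Cc1cccc(C(=O)O)c1`. On geometries from B3LYP-D3(BJ)/def2-SVP throughout: electronic energies in the gas phase, with barriers from the complex of the two partners. The two molecules first bind to a complex that lies 9.6 kcal/mol below them at B3LYP-D3(BJ)/def2-SVP; from the separated molecules the saddle point stands at 1.5 kcal/mol: the barriers here count from the complex, where the climb starts. The depth of the complex is no sharp number here: in a double-zeta basis close partners borrow each other's basis functions, and that lowers both the complex and the transition state by a few kcal/mol against the separated molecules. This step's barrier reads 11.1 kcal/mol at B3LYP-D3(BJ)/def2-SVP and 7.8 kcal/mol at B3LYP-D3(BJ)/def2-TZVP, a move by -3.3 kcal/mol. Over 75 steps of the class, computed alike, that change has a median of -3.3 kcal/mol; its middle eight tenths run from -4.7 kcal/mol to -2.0 kcal/mol: this step lies inside that span. Add the class's median to a barrier at B3LYP-D3(BJ)/def2-SVP: in eight of ten or more of these steps the sum lay within 1.4 kcal/mol of the barrier at B3LYP-D3(BJ)/def2-TZVP; on a next step of the class allow for as much. On this step itself 11.1 kcal/mol with the median added gives 7.8 kcal/mol, 0.0 kcal/mol from the 7.8 kcal/mol at B3LYP-D3(BJ)/def2-TZVP: within that allowance; with nothing added the two barriers lie 3.3 kcal/mol apart; this step is itself among the 75 steps counted.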